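`O=[N+]([O-])c1cccc([C@H:2]2[CH:4]=[CH:6][CH2:8][S@:7](=O)[O:5]2)c1>>O=[N+]([O-])c1cccc(/[CH:2]=[CH:4]/[CH:6]=[CH2:8])c1.O=[S:7]=[O:5]`

`COC[C@@H:2]1[CH:4]=[CH:6][CH2:8][S@@:7](=O)[O:5]1>>COC/[CH:2]=[CH:4]/[CH:6]=[CH2:8].O=[S:7]=[O:5]`

One class holds both reactions shown: taken from left to right as drawn, either one is a retro-hetero-Diels-Alder loss of sulfur dioxide from a sultine to a diene.

What stays the same in the 3-nitrophenyl member and the methoxymethyl member is the ring on the left-hand side and the small molecule on the right-hand side. On the left stands one molecule, a ring of six atoms: C2, C4, C6, C8, S7 and O5 in that order, closed by the bond from O5 back to C2. C4 and C6 share a double bond, and S7 bears one further oxygen, double-bonded to it. On the right stand two molecules: an open chain of four carbons running from C2 to C8, and sulfur dioxide, made up of S7, O5 and that further oxygen.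

The bond changes are the same for both members. The bonds C8-S7 and C2-O5 are gone on the right-hand side, so the ring is open. C4-C2 rises to a double bond, C8-C6 rises to a double bond, and C6-C4 drops to a single bond, which gives the diene. O5-S7 rises to a double bond.

The one group that changes stands on C2, an atom whose bonds change, on both sides of each reaction. In the 3-nitrophenyl member it is a benzene ring joined to C2 through one ring carbon, with the nitro group further off, on the next ring carbon but one. In the methoxymethyl member it is a methylene carbon joined to C2, with the methoxy oxygen and its methyl further off. On the left C2 is the ring carbon that holds O5; on the right it is an end carbon of the diene.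

Neither kind of energy has structures of its own: structures and harmonic frequencies are those of B3LYP-D3(BJ)/def2-SVP; only the kind of energy changes; level and medium stay B3LYP-D3(BJ)/def2-SVP and the gas phase; right-hand side less left-hand side, taken between the separate, relaxed molecules of the two sides: that is either member's reaction energy; a difference of 1.0 kcal/mol or less is too close to call; above that, the lower reaction energy is the more negative or less positive one; the conditions behind a free energy are an ideal gas at 1 atm for each molecule, and 298.15 K; both reactions split one molecule into two; the entropy gained with the new free motion enters only the free energy, with a minus sign.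

Taken in electronic energy, the reaction energy is 9.3 kcal/mol in the 3-nitrophenyl member's case and 15.5 kcal/mol in the methoxymethyl member's: a difference of 6.2 kcal/mol, and the 3-nitrophenyl member lies lower.

The 3-nitrophenyl member has a reaction energy of -6.0 kcal/mol in free energy, the methoxymethyl member one of -1.4 kcal/mol: the 3-nitrophenyl member is lower in reaction energy by 4.6 kcal/mol.

On paper, the methoxymethyl member's reaction forwards and the 3-nitrophenyl member's backwards add up to an exchange, whose energy is the methoxymethyl member's reaction energy less the 3-nitrophenyl member's.

As the kind of energy changes, the 3-nitrophenyl member's reaction energy shifts by -15.3 kcal/mol, the methoxymethyl member's by -16.9 kcal/mol; the difference was +6.2 kcal/mol and becomes +4.6 kcal/mol: a change of 1.6 kcal/mol.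

From 266 reactions of this class 306 pairs were formed and counted: one reaction energy shifts by 16.2 kcal/mol and a pair's difference by 0.4 kcal/mol (median sizes); in eight pairs out of ten the difference changes by 0.7 kcal/mol at most; ranking is possible in electronic energy for 159 pairs: in free energy the ranking comes out the same in 138, opposite in none, too close to call in 21; this pair was itself counted for the class.

If a further pair from the class is to be judged, take the difference in free energy to be its value in electronic energy: within 0.7 kcal/mol of that value eight times out of ten; in 138 of the 159 ranked pairs the lower member stays the same; for a single reaction energy the median shift is 16.2 kcal/mol: at least twice a difference's 0.4 kcal/mol; the counts compare one setting with the other and give no verdict on the harmonic treatment.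

This pair's own difference changes by 1.6 kcal/mol between the two settings, outside the rule's 0.7 kcal/mol; in electronic energy as in free energy, the lower reaction energy belongs to the 3-nitrophenyl member.

How often such an estimate holds was counted on some computed cases of the class; for further cases it may hold less often.

The def2-SVP basis is too small for the bonds of oxidised sulfur. The electronic reaction energies are better taken from ωB97M-V/def2-TZVP, which on the same geometries gives +6.1 kcal/mol for the 3-nitrophenyl member and +9.6 kcal/mol for the methoxymethyl member.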